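What stays the same? In both reactions the furan `Br[c:6]1[cH:1][cH:3][cH:4]o1`, with bromine on C6, meets an aromatic aldehyde. The reaction of the 2-chlorophenyl member is drawn like this: `Br[c:6]1o[cH:4][cH:3][cH:1]1.Clc1ccccc1[CH:8]=[O:5]>>Clc1ccccc1[C@@H:8]1[C@H:4]2O[C@:6](Br)([CH:1]=[CH:3]2)[O:5]1`. Two bonds form, C4-C8 and C6-O5. C8-O5 drops to a single bond, C3-C1 rises to a double bond, and C4-C3 and C1-C6 each drop to a single bond.

What differs is the group on C8 alone. The aldehyde is `O=Cc1ccccc1Cl` in the 2-chlorophenyl member and `O=Cc1cc(F)cc(F)c1` in the 3,5-difluorophenyl member. The group stands directly on an atom that gains a bond.

What has to be known? Does a change on C8 reach the barrier at all, and by how much? Does it touch C4-C8, the bond at the changed carbon? Does it reach C6-O5, at the other end of the forming ring? Does it shift where the step ends?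

What follows is electronic energy at ωB97M-V/def2-TZVP on geometries from B3LYP-D3(BJ)/def2-SVP in the gas phase, with each barrier counted from the separated molecules, wherever nothing else is named. In the calculation, from the 2-chlorophenyl member to the 3,5-difluorophenyl member the barrier in electronic energy above the separated molecules at ωB97M-V/def2-TZVP//B3LYP-D3(BJ)/def2-SVP in the gas phase goes up by 1.1 kcal/mol, from 22.0 kcal/mol to 23.1 kcal/mol.

A difference in barrier leaves open what differs at the transition state. Each transition state has to be inspected on its own terms. The charges are IAO charges and the bond orders are of Wiberg's kind, in the IAO basis, at B3LYP-D3(BJ)/def2-SVP. Where on the path does each saddle point stand? The transition state is central in both members.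

The bond to ask about next is C4-C8, at the carbon that carries the changed group. Has it come further than C6-O5 in the 2-chlorophenyl member? C4-C8 is further along than C6-O5 at the transition state of the 2-chlorophenyl member. And in the 3,5-difluorophenyl member? At the transition state of the 3,5-difluorophenyl member, C4-C8 is further along than C6-O5.

Ordering is one matter and extent another. How far has each bond come, and what charge sits on the reacting atoms C4, C6, C8 and O5? The two members are about the same in the share of its change in bond order that C4-C8 has made, the share of its change in bond order that C6-O5 has made, the charge on C4, the charge on C6, the charge on C8 and the charge on O5, all at the transition state.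

That leaves the end of the step. Where does each reaction finish? For the products, the reaction energy in electronic energy between the separate, relaxed molecules of the two sides at ωB97M-V/def2-TZVP//B3LYP-D3(BJ)/def2-SVP in the gas phase for the 2-chlorophenyl member, -0.4 kcal/mol, is lower than that for the 3,5-difluorophenyl member, 1.3 kcal/mol.

One check remains: how does the comparison of barriers look with the method that made the geometries? There, the barrier in electronic energy above the separated molecules at B3LYP-D3(BJ)/def2-SVP in the gas phase for the 2-chlorophenyl member, 21.6 kcal/mol, is lower than that for the 3,5-difluorophenyl member, 23.1 kcal/mol.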